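How high is the barrier of this step? Before you reach for any energy, turn to the drawing.

`[Pd+:2]([C@H:4](C(=O)OC)[CH2:3]c1ccc(cc1[C@H](C)Oc1c(ncc(c1)-c1cccnc1)N)F)(<-[P:6](C)(C)C)<-[P:5](C)(C)C>>[PdH+:2]<-1(<-[P:5](C)(C)C)(<-[CH:3](c2ccc(F)cc2[C@H](C)Oc2c(N)ncc(c2)-c2cnccc2)=[CH:4]1C(=O)OC)<-[P:6](C)(C)C`

The step is a beta-hydride elimination at cationic palladium. What sits on the metal? In the starting complex Pd2 holds two trimethylphosphine ligands, and C4, which bears a methyl ester, is bonded to Pd2 as well. The origin of energies and coordinates is OrbMol v2 (a neural network potential). Now read outward from C4. It is bonded to C3, and C3 carries H3 and a benzene ring with a fluorine on it. From that ring a carbon bearing a methyl group leads through an ether oxygen to a pyridine ring with an amino group, and this ring holds another pyridine ring. You follow only the named atoms.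

Which of them move? In the drawing Pd2-H3 forms while C3-H3 breaks; C3 joins Pd2 as part of the bound alkene. What does the drawing leave open? The drawing leaves it out, but at the start H3 and C3 are already held by Pd2, an agostic contact. And how do the groups lie around the metal? At the start C4 stands across Pd2 from P6, at the end the former H3 from P5; forms with the ligands rearranged were not computed. What about the charge? The system carries one positive charge, and the counterion was left out. Which way does the alkene come out? The bound alkene ends with its two groups on opposite sides of the double bond.

Let the lengths give you the shape, and begin with the hydrogen. C3-H3 is 1.20 Å at the outset and 1.71 Å at the top. Pd2-H3 is 1.58 Å at the top and 1.55 Å at the finish. Next, look at the metal and its carbons. At the outset Pd2-C3 is 2.35 Å, at the top 2.32 Å. Pd2-C4 is 2.06 Å at the outset, 2.17 Å at the top and 2.30 Å at the finish. What happens between the carbons themselves? At the top C4-C3 comes to 1.41 Å; it is 1.49 Å at the outset and 1.37 Å at the finish. And the phosphorus atoms? At the top Pd2-P5 comes to 2.36 Å; it is 2.27 Å at the outset and 2.40 Å at the finish. Pd2-P6 goes from 2.35 Å at the outset to 2.30 Å at the top and to 2.26 Å at the finish.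

OrbMol v2 imitates ωB97M-V/def2-TZVPD; a small network taught at this level on like steps corrected its electronic energies. Where do you count from? The scale is gas-phase electronic energy, from the starting form. The path crosses a saddle point 3.9 kcal/mol above the start. The barrier comes from a single starting conformer. And the far side of the step? Counted from the start, the final form is 1.9 kcal/mol higher. What do you carry along with these figures? In one direction, forward or back, the barrier is near the error of the method. The electronic energies contain no zero-point energy, while a hydrogen moves in this step.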